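`C[C:3]([CH3:4])=[CH:9][CH-:5][N+:10]#[C:7]c1ccccc1`

H4-C7 is the bond to be made and H4-C4 the bond to be broken in `C[C:3]([CH3:4])=[CH:9][CH-:5][N+:10]#[C:7]c1ccccc1>>C[C:3](=[CH2:4])/[CH:9]=[CH:5]\[N:10]=[CH:7]\c1ccccc1`. The step drawn here, read from left to right, is a [1,6] shift of hydrogen from a methyl group, cis to the dipole on the far carbon of the vinyl group, to the nitrile carbon of a C-vinyl nitrile ylide, giving a 2-azatriene. The reactant `C[C:3]([CH3:4])=[CH:9][CH-:5][N+:10]#[C:7]c1ccccc1` is an open chain, neutral overall, with formal charges on two neighbouring atoms: C5 is drawn as a carbanion bearing one hydrogen, and N10 as a positively charged nitrogen. N10 is triply bonded to C7, and C7 bears a phenyl ring and no hydrogen. On its other side C5 is joined to C9, a carbon with one hydrogen that is doubly bonded to C3. C3 carries two methyl groups, and one of these is C4, the carbon that holds H4. In the product `[CH2:4]=[C:3](C)/[CH:9]=[CH:5]\[N:10]=[CH:7]\c1ccccc1` the formal charges are gone. C7 now bears the former H4 as well as the phenyl ring, and its triple bond to nitrogen is drawn double. C4-C3 rises to a double bond, which leaves C4 as a methylene end. C9-C5 rises to a double bond, and C3-C9 drops to a single bond. Gas phase, electronic energies, barriers from the reactant at its lowest located minimum; the geometries come from B3LYP-D3(BJ)/def2-SVP. +1.4 kcal/mol: by so much this step's barrier moves from B3LYP-D3(BJ)/def2-SVP, 12.5 kcal/mol, to B3LYP-D3(BJ)/def2-TZVP, 13.9 kcal/mol. Computed alike, 166 steps of its class show a median move of +1.4 kcal/mol; eight of ten of those steps lie between +1.1 kcal/mol and +1.7 kcal/mol: this step lies inside that span. For a next step computed alike expect the barrier at B3LYP-D3(BJ)/def2-TZVP within 0.3 kcal/mol of its barrier at B3LYP-D3(BJ)/def2-SVP plus the class's median: in eight of ten cases or more a counted step stayed within the allowance. If nothing is added, this step's barrier at B3LYP-D3(BJ)/def2-SVP is 1.4 kcal/mol off the one at B3LYP-D3(BJ)/def2-TZVP; adding the median gives 13.9 kcal/mol and leaves 0.0 kcal/mol: within the allowance. The 166 steps counted include this step.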